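`C[C@@H:3](C1OCCO1)[C:1](=O)[CH:5]=[N+:6]=[N-:8]>>C[C@@H:3](C1OCCO1)[CH:5]=[C:1]=O.[N:6]#[N:8]`

`C[C@@H:3](c1ncco1)[C:1](=O)[CH:5]=[N+:6]=[N-:8]>>C[C@@H:3](c1ncco1)[CH:5]=[C:1]=O.[N:6]#[N:8]`

The pair shown is made of two reactions of a single class: each time, from left to right as drawn, a Wolff rearrangement.

The 1,3-dioxolan-2-yl member and the oxazol-2-yl member share the same reacting core of labelled atoms. The left-hand side of each holds one molecule, a diazo ketone: the carbonyl carbon C1 is bonded to C3 and to C5, and C5 carries one hydrogen and the diazo unit of N6 and N8. The right-hand side of each holds two molecules, a ketene and dinitrogen. In the ketene, C3 is bonded to C5 and C5 to C1. C3-C5 is the new bond. C3-C1 is lost, and C5-N6 is lost as well. C1-C5 rises to a double bond, and N6 and N8 make up a separate molecule with a triple bond between them.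

The one group that is changed is the substituent on C3: a 1,3-dioxolan-2-yl group in the one member and an oxazol-2-yl group in the other. Each is a five-membered ring, attached through the ring carbon that lies between its two heteroatoms. That ring carbon is bonded directly to C3 on both sides of the reaction, so the group stands next to an atom whose bonds change.

Lower means more negative or less positive, and a lower member is named only where the two differ by more than 1.0 kcal/mol; for both members the reaction energy is taken between the separate, relaxed molecules of the two sides, right-hand side less left-hand side; the same structures, optimised at B3LYP-D3(BJ)/def2-SVP, are used for both kinds of energy, and the harmonic frequencies come from that level; the four reaction energies are computed at B3LYP-D3(BJ)/def2-SVP for the gas phase; in the free energies the temperature is 298.15 K and each molecule is an ideal gas at 1 atm; where one molecule becomes two, vibration is traded for the free motion of a further molecule, and the entropy so gained puts the reaction energy in free energy below the electronic one.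

In electronic energy, -23.1 kcal/mol is computed as the reaction energy of the 1,3-dioxolan-2-yl member, -19.7 kcal/mol as that of the oxazol-2-yl member; the 1,3-dioxolan-2-yl member's reaction energy is the lower of the two, by 3.4 kcal/mol.

The 1,3-dioxolan-2-yl member's reaction energy in free energy amounts to -35.6 kcal/mol, the oxazol-2-yl member's to -32.7 kcal/mol; the difference comes to 2.9 kcal/mol, and the lower value belongs to the 1,3-dioxolan-2-yl member.

Run the oxazol-2-yl member's reaction forwards and the 1,3-dioxolan-2-yl member's backwards, on paper: the energy of that exchange is the oxazol-2-yl member's reaction energy less the 1,3-dioxolan-2-yl member's.

From electronic energy to free energy, -12.5 kcal/mol is the shift of the 1,3-dioxolan-2-yl member's reaction energy and -13.0 kcal/mol that of the oxazol-2-yl member's; with its sign, the difference is +3.4 kcal/mol before and +2.9 kcal/mol after the change, 0.5 kcal/mol apart.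

Within the class (135 counted pairs from 108 reactions), the median shift of a reaction energy is 12.5 kcal/mol in size, the median change of a difference 0.4 kcal/mol; eight in ten differences change by 0.7 kcal/mol or less; a lower member is named in electronic energy in 63 pairs; in free energy that member stays lower in 48, gives way in none, and the call is too close in 15; the pairs counted for the class include this pair.

If a further pair from the class is to be judged, take the difference in free energy to be its value in electronic energy: within 0.7 kcal/mol of that value eight times out of ten; of the 63 ranked pairs the ranking survives in 48; a difference changes by 0.4 kcal/mol in the median, a reaction energy on its own shifts by 12.5 kcal/mol: at least twice as much; what is measured is the change of the kind of energy, not the error of the harmonic treatment.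

Held against that rule, this pair's difference changes by 0.5 kcal/mol, within the rule's 0.7 kcal/mol; the 1,3-dioxolan-2-yl member stays the lower member, in electronic energy and in free energy.

How often such an estimate holds was counted on some computed cases of the class; for further cases it may hold less often.

With the geometries unchanged, a better level, ωB97M-V/def2-TZVP, gives electronic reaction energies of -35.0 kcal/mol for the 1,3-dioxolan-2-yl member and -31.9 kcal/mol for the oxazol-2-yl member.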